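`c1c(ccc(Sc2c(cc3c(n2)ccc(c3)C)[CH:5]=[O:3])c1)C.Cc1c(c(C)cc(C)c1)N1[C:8]N2C(=N1)CCC2.CO`

We begin with the bonds at C5 and C8 in the step on the board: `c1c(ccc(Sc2c(cc3c(n2)ccc(c3)C)[CH:5]=[O:3])c1)C.Cc1c(c(C)cc(C)c1)N1[C:8]N2C(=N1)CCC2.CO>>n1c(Sc2ccc(C)cc2)c([C@@H:5]([c:8]2n3c(n[n+]2-c2c(cc(C)cc2C)C)CCC3)[O-:3])cc2cc(ccc12)C.CO`. C5-C8 forms, and no drawn bond breaks outright, while C5-O3 turns into a single bond. The change drawn is an addition of an N-heterocyclic carbene to an aldehyde, with methanol beside the oxygen.

What stands on the reacting atoms? C5 is the aldehyde carbon: it holds O3 and a hydrogen, and it is attached to a carbon of a fused ring system that contains nitrogen. The neighbouring ring carbon bears a sulfur, and that sulfur carries a methyl-substituted phenyl ring. C8 is the carbene carbon, with a nitrogen on either side. One of those nitrogens bears the mesityl group with its three methyl groups. The carbene's ring is five-membered, and a second five-membered ring is fused to it. In the product, O3 carries a formal negative charge, a ring nitrogen carries a formal positive one, and C5 is a stereocentre. Methanol appears unchanged on both sides of the drawing.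

Now we have questions for the saddle point. How long is the new bond there, and what bond orders do C5-C8 and C5-O3 have? For what comes next, bond orders are Wiberg's, from GFN2-xTB. The transition state shows C5-C8 of length 2.06 Å in the transition structure and C5-C8 with a bond order of 0.39. Across the carbonyl group we find C5-O3 with a bond order of 1.56. The product side has C5-C8 of length 1.54 Å at the path's product end.

We turn to the energies: values are gas-phase free energy (low modes after Grimme, 298 K, 1 atm), measured from the minimum at the start of the path; at the reactant end the molecules form one complex. OrbMol v2 (a neural network potential) supplied geometries and energies. The potential imitates ωB97M-V with def2-TZVPD. A small network taught on like steps at the potential's target DFT level adjusted the electronic energies and left the geometries unchanged. How high is the saddle point? The calculation shows a barrier of 8.8 kcal/mol. And where does the step finish? We arrive at a 1.2 kcal/mol reaction energy, between the path's two minima, with the products still together as one complex. The start is one located arrangement of the partners, in one conformer, which need not be the lowest. Not drawn is a hydrogen bond at all three points, from a hydroxyl hydrogen of the methanol to O3. The thermal terms come from the potential without the correction.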